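Notes on `COc1cccc([C:8]2=[CH:5][C@H:6]([SiH3:9])[CH:2]=[CH:7]2)c1>>COc1cccc([C:8]2=[CH:7][C@@H:2]([SiH3:9])[CH:6]=[CH:5]2)c1`: the bond to make is Si9-C2, the bond to break is Si9-C6. As drawn, from left to right, this step is a [1,5]-sigmatropic shift of a silyl group around a cyclopentadiene ring.

Start with the reactant. Its five ring carbons read round as C8, C5, C6, C2, C7 and back to C8, with two ring double bonds drawn, C8-C5 and C2-C7. C6 is the one saturated ring carbon: it carries the silyl group, Si9 with its three hydrogens, plus one hydrogen of its own. C5, C2 and C7 carry one hydrogen each. C8 carries no hydrogen; its substituent is a benzene ring with a methoxy group meta to the point of attachment. That aryl group stays on C8 on both sides of the arrow, and the methoxy group has no bond on the list of changes. C2 and C6 are ring neighbours, so silicon ends up on the carbon next to the one where it starts.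

Four ring bonds change along with the two at silicon. C6-C5 rises to a double bond, and so does C7-C8. C2-C7 drops to a single bond, and so does C8-C5. New in the product: C2 is the saturated ring carbon, bearing Si9 and one hydrogen, and C6 bears one hydrogen alone. With the labels wiped off, both structures have the same connectivity, the silyl-bearing carbon sitting one ring atom away from the aryl-bearing carbon on either side. The drawn configuration at that carbon is opposite, so the product as drawn is the mirror image of the reactant.

Both barriers are electronic energies in the gas phase, counted from the reactant at its lowest located minimum, on geometries from B3LYP-D3(BJ)/def2-SVP. Between M06-2X/def2-TZVP and ωB97M-V/def2-TZVP this step's barrier moves by +1.1 kcal/mol: from 11.8 kcal/mol to 12.9 kcal/mol. Among the 212 steps of its class computed alike the median move is +1.0 kcal/mol; between +0.7 kcal/mol and +1.1 kcal/mol lie eight of ten: this step lies at the upper edge of that span. What to allow for on a next step of this class computed alike: 0.3 kcal/mol around the barrier at M06-2X/def2-TZVP with the class's median added, as in eight of ten or more of these steps. For this step the sum is 12.8 kcal/mol and the barrier at ωB97M-V/def2-TZVP 12.9 kcal/mol: 0.1 kcal/mol apart, within the allowance.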